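`C[Si](C)(C)C[C:7]1=[CH:9][CH2:5][C:8](=[O:6])[C@@H:3]1C`

Let us begin with the ring on the board. The ring has five atoms. C8 is the carbonyl carbon and carries O6, and its two ring neighbours are C3 and C5. C3 bears a methyl group and a hydrogen, while C5 is a plain methylene. Next to C3 sits C7, which bears the silylmethyl group and is joined to C9 by the ring's double bond. C9 then closes the circuit through C5.

Here is the step as drawn: `C[Si](C)(C)C[C:7]1=[CH:9][CH2:5][C:8](=[O:6])[C@@H:3]1C>>C[Si](C)(C)C/[C:7](=[CH:3]/C)[CH:9]=[CH2:5].[C-:8]#[O+:6]`

As drawn, from left to right, this step is a cheletropic loss of carbon monoxide from a cyclic ketone to a diene.

We read off the right-hand side what has to happen. C3-C8 and C5-C8 break, and C8 leaves with O6. In the drawing C3-C7 rises to a double bond, C9-C5 rises to a double bond, C8-O6 rises to a triple bond, and C7-C9 drops to a single bond.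

Now for what one would expect from these structures alone. The forecaster reasoned that both bonds must break for either fragment to be stable, so it expected one transition state in a single stage, with no intermediate. The forecaster expected C3-C8 to lengthen ahead of C5-C8, because the bond to the more substituted carbon should be weaker. The forecaster argued that breaking two bonds at once would set the height of the barrier, and that the methyl group on C3 would lower it somewhat. The transition state should sit near the middle of the path, with both bonds stretched.

Now we turn to the calculation. The level is B3LYP-D3(BJ)/def2-SVP in the gas phase and the energies are given in electronic energy, unless something else is named; a barrier is counted from the minimum at the reactant end of the path. By bond order is meant the Wiberg bond order in the IAO basis, by charge the IAO charge.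

Let us keep our eye on C3-C8 and C5-C8 as we walk along the path. 24% into the stretch of the path in which the bonds change, the electronic energy at B3LYP-D3(BJ)/def2-SVP in the gas phase stands at 38.4 kcal/mol above the minimum at the reactant end of the path; C3-C8 is 1.74 Å long (bond order 0.80), C5-C8 is 1.90 Å long (0.73).

Where does the transition state lie? The transition state lies at 53% of the stretch of the path in which the bonds change. The blind forecast that the transition state would be central holds: judged by how far the bond changes have come, the transition state is central.

What do C3-C8 and C5-C8 look like at the saddle point? 53% into the stretch of the path in which the bonds change, the electronic energy at B3LYP-D3(BJ)/def2-SVP in the gas phase stands at 56.0 kcal/mol above the minimum at the reactant end of the path; C3-C8 is 2.07 Å long (bond order 0.43), C5-C8 is 2.21 Å long (0.36).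

How high is that saddle point? The calculation gives a barrier of 56.0 kcal/mol in electronic energy above the minimum at the reactant end of the path at B3LYP-D3(BJ)/def2-SVP in the gas phase. Beside it stands a barrier of 58.9 kcal/mol in electronic energy above the minimum at the reactant end of the path at ωB97M-V/def2-TZVP//B3LYP-D3(BJ)/def2-SVP in the gas phase. On the height, the blind forecast of 46.0 kcal/mol for the barrier in electronic energy above the minimum at the reactant end of the path at B3LYP-D3(BJ)/def2-SVP in the gas phase came out 10.0 kcal/mol too low.

Do the two bonds change together or one after the other? C3-C8 reaches half of its change at 50% of the stretch of the path in which the bonds change, and C5-C8 reaches half of its change at 44% of that stretch. As to the sequence, the blind forecast that C3-C8 would change before C5-C8 along the path has the numbers leaning against it: they put C5-C8 ahead, though not by enough on every measure for a firm call. The forecast that the path would run in one stage holds: the path has a single stage.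

Past the saddle point, we read the same two bonds once more. 98% into the stretch of the path in which the bonds change, the electronic energy at B3LYP-D3(BJ)/def2-SVP in the gas phase stands at 41.0 kcal/mol above the minimum at the reactant end of the path; C3-C8 is 2.57 Å long (bond order 0.07), C5-C8 is 2.70 Å long (0.05).

The point at 98% of that stretch is not the path's end: its energy stands 11.9 kcal/mol above the minimum at the product end of the path. The step as a whole comes with a reaction energy in electronic energy between the minima at the two ends of the path at B3LYP-D3(BJ)/def2-SVP in the gas phase that comes to 29.1 kcal/mol.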